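Groups, read straight off the drawing: `COC(=O)c1cccc([C:9]#[N+:2][S-:7])c1.[CH:1]#[CH:5]>>COC(=O)c1cccc(-[c:9]2[n:2][s:7][cH:5][cH:1]2)c1`. C9 carries a benzene ring, and that ring carries a methyl ester group meta to C9: a carbonyl carbon bonded to the ring, with a methoxy group on it. C9 shares a triple bond with N2, and N2 is bonded to S7. N2 bears the formal plus charge and S7 the formal minus charge. S7 has no other neighbour, and no hydrogen sits on N2 or S7. The other molecule, `[CH:1]#[CH:5]`, is ethyne, the bare alkyne: C1 and C5 share a triple bond, and each bears one hydrogen and no other group.

The step drawn here, read from left to right, is a 1,3-dipolar cycloaddition of a nitrile sulfide to an alkyne.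

The reacting ends are C9 and S7 on one side, C1 and C5 on the other. No bond of the benzene ring or the ester group changes. Ethyne has two identical ends; the labels make C1 the carbon that meets C9 and C5 the carbon that meets S7. Two bonds form: C9-C1, between the carbon end of the nitrile sulfide and one alkyne carbon, and S7-C5, between the sulfur end and the other alkyne carbon. C9-N2 is a triple bond on the left of the arrow and a ring bond on the right; the same goes for C1-C5.

What is new in the product is a five-membered ring, an isothiazole, with nitrogen and sulfur as neighbours. C9 now bears the benzene ring with its ester group, C1 and C5 each keep their hydrogen, and the drawn formal charges are gone.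

Both barriers count from the separated molecules, at B3LYP-D3(BJ)/def2-SVP in the gas phase, with geometries and harmonic frequencies of that level; in this class two molecules meet at the saddle point. Vibrations keep half a quantum each even at absolute zero: the zero-point energy; its change on the way to the saddle point goes into the barrier. In electronic energy 6.2 kcal/mol, with zero-point energy 6.9 kcal/mol: this reaction's correction comes to +0.7 kcal/mol. In the 337 reactions counted for this class the median correction is +0.5 kcal/mol, four in five from +0.3 kcal/mol to +0.8 kcal/mol. A margin of 0.3 kcal/mol around the electronic barrier plus 0.5 kcal/mol took in at least four in five of these reactions: keep it for a further reaction. This reaction's own sum, 6.7 kcal/mol, misses the computed 6.9 kcal/mol by 0.2 kcal/mol: inside the margin.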